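`C[C:9]#[N+:3][CH-:4]/[C:7](C(F)(F)F)=[N:5]/C`

Which bonds have to be made and broken among C9, N3, C4, C7 and N5 in `C[C:9]#[N+:3][CH-:4]/[C:7](C(F)(F)F)=[N:5]/C>>C[c:9]1[n:3][cH:4][c:7](C(F)(F)F)[n:5]1C`?

As drawn, from left to right, this step is a ring closure of a C-imidoyl nitrile ylide to an imidazole.

C9-N5 is the one new bond on the product side, and no bond between labelled atoms is gone.

What is the molecule on the left? The reactant `C[C:9]#[N+:3][CH-:4]/[C:7](=[N:5]/C)C(F)(F)F` is an open chain. C9 carries a methyl group and a triple bond to N3, which bears the formal positive charge. N3 is bonded to C4, a carbon with one hydrogen and the formal negative charge. C4 is bonded to C7, which carries the trifluoromethyl group and a double bond to N5. N5 carries a methyl group.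

What is the molecule on the right? The product `C[c:9]1[n:3][cH:4][c:7](C(F)(F)F)[n:5]1C` is a neutral five-membered ring. C9-N5 closes it between the two atoms that carry methyl groups.

What becomes of the multiple bonds of the chain? With the ring drawn in alternating single and double bonds, C9-N3 is a double bond where the reactant has a triple bond. C7-N5 drops to a single bond. C4-C7 rises to a double bond.

All energies are electronic energies in the gas phase; reaction energies are differences between the reactant and the product, each at its lowest located minimum; the two levels differ in how the energy is computed, not in the structures: the geometries are those of B3LYP-D3(BJ)/def2-SVP. For this step the calculation gives a reaction energy of -62.4 kcal/mol at B3LYP/def2-SVP and of -64.2 kcal/mol at B3LYP-D3(BJ)/def2-SVP; that is a shift of -1.8 kcal/mol. In this class, with 43 steps counted, the median shift is -2.1 kcal/mol and eight of ten fall between -2.8 kcal/mol and -0.8 kcal/mol; this step is among those counted and lies inside that span. With a further step of this class in hand, its reaction energy at B3LYP/def2-SVP less 2.1 kcal/mol stands for the one at B3LYP-D3(BJ)/def2-SVP, usually to within 1.3 kcal/mol (how far that span reaches from its median); that margin is on the change of level alone. For this step the rule yields -62.4 kcal/mol less 2.1 kcal/mol, that is -64.5 kcal/mol, where B3LYP-D3(BJ)/def2-SVP gives -64.2 kcal/mol, 0.3 kcal/mol away, inside the margin.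

How often such an estimate holds was counted on some computed cases of the class; for further cases it may hold less often.

For steps of this kind the more reliable ωB97M-V/def2-TZVP puts the reaction energy about 7 kcal/mol lower than B3LYP-D3(BJ)/def2-SVP does, which would make it about -71 kcal/mol for this step.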